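The forecaster looked at `c1(c(ccc(F)c1F)NC(N1CC[N:6](Cc2n(ccn2)C)CCC1)=O)F.[CH3:3][Br:4]>>Cn1ccnc1C[N@+:6]1([CH3:3])CCCN(C(=O)Nc2ccc(F)c(F)c2F)CC1.[Br-:4]` and thought of the neutral ring nitrogen N6 attacking the methyl carbon C3 from the back.

In kind, the step is a substitution of halide by a tertiary amine.

The substrate carries a seven-membered ring with two nitrogen atoms. One of them bears the imidazolylmethyl arm, and the other bears a urea group with a trifluorophenyl ring. As drawn, N6-C3 forms and C3-Br4 breaks, and the products are a cation with a positive N6 and a bromide anion.

The forecaster reasoned that nothing around the partners would shield the developing charges. It expected a strongly polar transition state resembling an ion pair. The forecaster argued that the carbon-bromine bond should stretch well beyond its normal length before enough charge reached bromine. It expected the new bond to be well formed in answer, though clearly longer than in the finished ammonium ion. N6 was thought to be a hindered tertiary centre, so the new bond should stay somewhat long.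

The forecaster judged N6 a fairly good nucleophile and bromide a good leaving group. It reasoned that charge separation should weigh on simple amines, while a large and polarizable substrate should help considerably. The forecaster thought the imidazole ring, the urea dipole and the trifluorophenyl ring could all stabilize the growing dipole. It expected that weak contacts from the urea hydrogen might also reach the departing bromine. The forecaster concluded that the barrier should stand below those of small amines and above zero.

A neural network potential named OrbMol v2 gave geometries and energies.

The measure is gas-phase electronic energy, from the separated molecules, except where stated.

The calculation shows a barrier of 24.4 kcal/mol. The barrier belongs to one starting conformer.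

The blind forecast of 13.0 kcal/mol for the barrier lay 11.4 kcal/mol too low.

Now the geometry of the saddle point, where bond orders (Wiberg) and charges come from GFN2-xTB.

The saddle point has an angle N6-C3-Br4 of 176° at the saddle.

Its two changing bonds carry an N6-C3 bond order of 0.38 at the saddle point and a C3-Br4 bond order of 0.56.

For the carbon-bromine bond, the reactant shows C3-Br4 measuring 1.94 Å in the path's first minimum.

The transition state has C3-Br4 of length 2.47 Å at the saddle point.

The guess of 2.48 Å for C3-Br4 turned out 0.01 Å too long.

The nitrogen-carbon bond appears in the product, with N6-C3 measuring 1.49 Å at the path's end.

At the transition state the computed structure has N6-C3 measuring 1.97 Å at the saddle.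

The guess of 2.05 Å for N6-C3 proved 0.08 Å too long. The potential mimics ωB97M-V with def2-TZVPD.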